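The forecaster could see the structures and the list of bonds that change. It could see no number of the calculation. I start from the same drawing: `C[C@@H:2]1[C:5](c2cccc([N+](=O)[O-])c2)=[CH:9][CH2:8][S:4]1(=O)=O>>C/[CH:2]=[C:5](\c1cccc([N+](=O)[O-])c1)[CH:9]=[CH2:8].O=[S:4]=O`. As drawn, from left to right, this step is a cheletropic loss of sulfur dioxide from a 3-sulfolene to a diene.

I read the ring before anything else. The ring has five atoms. It runs S4, C2, C5, C9, C8 and back to S4. S4 carries two oxygens. C2 carries a methyl group. C5 carries a nitrophenyl group and is double-bonded to C9. C8 is a methylene end. Two bonds break: C2-S4 and C8-S4. C2-C5 rises to a double bond. C9-C8 rises to a double bond. C5-C9 drops to a single bond. The four carbons C2, C5, C9 and C8 end up as the diene, and sulfur dioxide leaves. I commit to that list and move on.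

Now the forecast, step by step. The forecaster expected the barrier to be paid by stretching the two carbon-sulfur bonds. It expected the methyl group to help C2 as its bond to sulfur loosens. It expected the nitrophenyl group on C5 to extend the conjugation forming in the transition state. The forecaster reasoned that both groups would shave something off the barrier. The forecaster judged the two breaking bonds to be unequal. It expected C2-S4 to be the weaker bond and to stretch the further. It expected the bond from unsubstituted C8 to stretch the less. The forecaster thought bond breaking would be partial on both sides. It expected a central transition state.

I turn to the calculation now. The saddle point carries a single imaginary frequency of 296i cm-1. The path has a single stage.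

I begin at C2. The stretch there runs from C2-S4 measuring 1.86 Å at the reactant end of the path to C2-S4 measuring 2.21 Å at the transition state. The forecast of 2.45 Å for C2-S4 is 0.24 Å longer than the calculated value.

Next comes the bond at the methylene end. It opens with C8-S4 measuring 1.84 Å at the reactant end of the path and stands at C8-S4 measuring 2.38 Å at the transition state. On this side, the forecast of 2.25 Å for C8-S4 is 0.13 Å shorter than the calculated value and counts as a hit. But the guess that C2-S4 would stretch the further does not hold: C8-S4 stretches more.

Now I need the height of the climb. Unless something else is named, an energy here is a free energy (low modes after Grimme, 1 M) at B3LYP-D3(BJ)/def2-TZVP on geometries from B3LYP-D3(BJ)/def2-SVP in the gas phase, and a barrier is counted from the reactant at its lowest located minimum. For this step the calculation has a barrier in free energy (low modes after Grimme, 1 M) above the reactant at its lowest located minimum at B3LYP-D3(BJ)/def2-TZVP//B3LYP-D3(BJ)/def2-SVP in the gas phase that comes to 21.5 kcal/mol. The blind forecast of 31.0 kcal/mol for the barrier in free energy (low modes after Grimme, 1 M) above the reactant at its lowest located minimum at B3LYP-D3(BJ)/def2-TZVP//B3LYP-D3(BJ)/def2-SVP in the gas phase lies 9.5 kcal/mol over the calculated value. The step closes with a reaction energy in free energy (low modes after Grimme, 1 M) between the separate, relaxed molecules of the two sides at B3LYP-D3(BJ)/def2-TZVP//B3LYP-D3(BJ)/def2-SVP in the gas phase that comes to -2.6 kcal/mol.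

One question is left: how far have the bonds come at the saddle point? Charges are IAO charges and bond orders are Wiberg bond orders in the IAO basis, at B3LYP-D3(BJ)/def2-SVP. The two bonds to sulfur show a bond order of 0.40 for C2-S4 at the transition state and a bond order of 0.31 for C8-S4. The carbon chain shows a bond order of 1.28 for C2-C5, a bond order of 1.41 for C9-C8 and a bond order of 1.46 for C5-C9. At the sulfur atom I note S4 with a charge of 1.90 e at the reactant end of the path and S4 with a charge of 1.52 e at the transition state. C2-S4 has made 48% of its change in bond order, and C8-S4 has made 59% of its change in bond order. On average the two breaking bonds stand at 53% of their change in bond order. The blind forecast that the transition state would be central holds: this is a central transition state. On the same geometries the more reliable ωB97M-V/def2-TZVP puts this step's barrier 8.1 kcal/mol higher than B3LYP-D3(BJ)/def2-TZVP does. For steps of this kind ωB97M-V/def2-TZVP puts the reaction energy about 5 kcal/mol higher than B3LYP-D3(BJ)/def2-TZVP does, which would make it about +2 kcal/mol in free energy for this step.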